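`O=Cc1ccc(-[c:1]2[n:8][s:5][c:2](=O)[o:4]2)o1`

C1 of the five-membered ring carries a furan ring, and that furan in turn bears a formyl group. C1 is also bonded to O4 and to N8. C2 is a carbonyl carbon set between O4 and S5, and N8 links S5 to C1. The step as drawn is `O=Cc1ccc(-[c:1]2[n:8][s:5][c:2](=O)[o:4]2)o1>>O=Cc1ccc([C:1]#[N+:8][S-:5])o1.O=[C:2]=[O:4]`. As drawn, from left to right, this step is a loss of carbon dioxide from a 1,3,4-oxathiazol-2-one to a nitrile sulfide. Two ring bonds break, C1-O4 and S5-C2, and the drawing marks no new bond. On the right-hand side, C1 is triply bound to N8, which carries S5, while C2 sits in carbon dioxide between O4 and its carbonyl oxygen.

From these structures the forecaster reasoned that the nitrile sulfide would be a high-energy species and that the ring would be robust. It judged the barrier from these two features. It reasoned that the furan on C1 would ease the climb by conjugating with the developing triple bond. The forecaster reasoned that S5-C2 would be the weaker ring bond and that sulfur would tolerate the building negative charge. It expected S5-C2 to stretch first and C1-O4 to follow as the fragments separated. The transition state was expected to be late because both fragments should by then be close to linear and the ring largely opened. The forecaster expected a single stage, with one continuous descent after the saddle.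

Now the path, from the reactant end onward. What follows is electronic energy at B3LYP-D3(BJ)/def2-SVP in the gas phase wherever nothing else is named, with each barrier counted from the minimum at the reactant end of the path. Charges are IAO charges and bond orders are Wiberg bond orders in the IAO basis. The ring bonds to watch are C1-O4 and S5-C2: at 1% of the stretch of the path in which the bonds change the electronic energy at B3LYP-D3(BJ)/def2-SVP in the gas phase is 5.5 kcal/mol above the minimum at the reactant end of the path, with C1-O4 at 1.43 Å (bond order 0.97), S5-C2 at 1.87 Å (0.96). The same pair, C1-O4 and S5-C2, comes up again: at 50% of that stretch the energy is 35.8 kcal/mol, with C1-O4 at 1.99 Å (bond order 0.31), S5-C2 at 2.24 Å (0.50). At 50% of that stretch the path is not yet at its end: the energy there lies 28.3 kcal/mol above the minimum at the product end of the path. The step comes with a 7.5 kcal/mol reaction energy in electronic energy between the minima at the two ends of the path at B3LYP-D3(BJ)/def2-SVP in the gas phase.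

Where does the transition state lie? The transition state lies at 51% of the stretch of the path in which the bonds change. The blind forecast that the transition state would be late holds: judged by how far the bond changes have come at the transition state, 63% on average (under 40% early, over 60% late), the transition state is late; the per cent of the stretch says where it lies on the way, which is another measure. Do the two ring bonds change together or one after the other? The blind forecast that S5-C2 would change before C1-O4 along the path is one that the numbers lean against: they put C1-O4 ahead, though not by enough on every measure for a firm call. At the transition state, S5-C2 is less advanced than C1-O4. Along the stretch, C1-O4 is half changed at 36% of the stretch of the path in which the bonds change, and S5-C2 is half changed at 48% of that stretch. As to the shape of the path, the blind forecast that the path would run in one stage holds: along the path the bonds change in one stage.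

How high is the barrier? Recomputed on these geometries, the climb comes out as a barrier of 44.8 kcal/mol in electronic energy above the minimum at the reactant end of the path at ωB97M-V/def2-TZVP//B3LYP-D3(BJ)/def2-SVP in the gas phase. The path itself has a barrier of 35.9 kcal/mol in electronic energy above the minimum at the reactant end of the path at B3LYP-D3(BJ)/def2-SVP in the gas phase. The blind forecast of 32.0 kcal/mol for the barrier in electronic energy above the minimum at the reactant end of the path at B3LYP-D3(BJ)/def2-SVP in the gas phase lies 3.9 kcal/mol under the calculated value. B3LYP-D3(BJ)/def2-SVP puts this step's reaction energy too low: on the same geometries ωB97M-V/def2-TZVP gives +18.3 kcal/mol.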